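Reading the structures of `CO[C-:7]([CH:1]=[CH2:9])[N+:3]#[C:5]C>>CO[C:7]1=[CH:1][CH2:9][C:5](C)=[N:3]1` as drawn, C7 bears a methoxy group and a vinyl group, and C5 bears a methyl group. As drawn, from left to right, this step is a 1,5-electrocyclisation of a C-vinyl nitrile ylide.

How are the reacting atoms joined in the reactant? They form an open chain of five atoms. C9 is the methylene end of the vinyl group and is doubly bonded to C1, which carries one hydrogen. C1 is singly bonded to C7. C7 carries the formal negative charge and is singly bonded to N3, which carries the formal positive charge. N3 is triply bonded to C5, the carbon with the methyl group.

Which atoms close the ring? The two ends of the chain do, C9 and C5. The C5-C9 bond forms, and it is the one new bond of the step. No bond breaks in the drawing.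

What becomes of the vinyl group? C1-C9 drops to a single bond. C7-C1 rises to a double bond.

What is new in the product? The product `CO[C:7]1=[CH:1][CH2:9][C:5](C)=[N:3]1` is a neutral ring of five atoms, one of them nitrogen, and both formal charges are gone. C5 now bears the methyl group, the new bond to C9 and a double bond to N3. C9 is a ring methylene. C7 bears the methoxy group and a double bond to C1, which still carries its one hydrogen.

Both barriers are electronic energies in the gas phase, counted from the reactant at its lowest located minimum, on geometries from B3LYP-D3(BJ)/def2-SVP. From B3LYP/def2-SVP to B3LYP-D3(BJ)/def2-SVP this step's barrier goes from 11.2 kcal/mol to 10.1 kcal/mol: by -1.1 kcal/mol. Among the 66 steps of its class computed alike the median move is -0.8 kcal/mol; between -1.5 kcal/mol and -0.2 kcal/mol lie eight of ten: this step lies inside that span. For a next step of this class computed alike: add the class's median to the barrier at B3LYP/def2-SVP and allow for 0.7 kcal/mol: in eight of ten or more of these steps the sum lay that near the barrier at B3LYP-D3(BJ)/def2-SVP. This step's own sum, 10.4 kcal/mol, misses its barrier at B3LYP-D3(BJ)/def2-SVP by 0.3 kcal/mol: within the allowance; with nothing added the two barriers lie 1.1 kcal/mol apart; this step is one of the 66 steps counted.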